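Read as drawn, the step brings two small molecules together. In `[CH2:8]=[N:9]C`, N9 carries a methyl group and is double-bonded to the methylene carbon C8. In `C=C[N:7]([CH3:5])[C:4]#N`, N7 carries three groups: a vinyl group, the cyano group through its carbon C4, and the methyl carbon C5, which holds H5. The products show what has moved. The cyano group stands on N9 in `C[N:9]([CH3:8])[C:4]#N`, and the former H5 stands on C8, which has become a methyl carbon, so N9 there bears two methyl groups. The other product, `C=C[N:7]=[CH2:5]`, keeps the vinyl group on N7 and has C5 as a methylene end. The partner with N7 thus gives up two things, and the partner with N9 takes up both. C8-H5 forms, N9-C4 forms, H5-C5 breaks and C4-N7 breaks. C5-N7 rises to a double bond, and C8-N9 drops to a single bond. At the saddle point the reacting atoms C8, H5, C5, N7, C4 and N9 form a ring of six atoms.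

The saddle point and the minima on both sides were optimised at B3LYP-D3(BJ)/def2-SVP; every other level here is a single point on those geometries. Three questions are open. How high is the barrier at the level of the geometries? What does the dispersion term contribute to it? And how far does the number differ from one level to the next?

Barriers are counted from the separated molecules; unless something else is named they are given in electronic energy, in the gas phase, at B3LYP-D3(BJ)/def2-SVP. For this exchange the calculation finds a barrier of 56.1 kcal/mol in electronic energy above the separated molecules at B3LYP-D3(BJ)/def2-SVP in the gas phase. The step as a whole comes with a reaction energy of 1.0 kcal/mol in electronic energy between the separate, relaxed molecules of the two sides at B3LYP-D3(BJ)/def2-SVP in the gas phase.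

The next level keeps the basis set of the geometries' level. It gives a barrier of 62.8 kcal/mol in electronic energy above the separated molecules at B3LYP/def2-SVP//B3LYP-D3(BJ)/def2-SVP in the gas phase. Beside that barrier stands a reaction energy of 0.5 kcal/mol in electronic energy between the separate, relaxed molecules of the two sides at B3LYP/def2-SVP//B3LYP-D3(BJ)/def2-SVP in the gas phase. At B3LYP-D3(BJ)/def2-SVP, in electronic energy, the D3(BJ) dispersion term lowers the barrier, counted from the separated molecules, by 6.8 kcal/mol.

Two further levels change both functional and basis set. What do they give for this saddle point? The first of the pair yields a barrier of 65.8 kcal/mol in electronic energy above the separated molecules at M06-2X/def2-TZVP//B3LYP-D3(BJ)/def2-SVP in the gas phase. For the two sides of the step it has a reaction energy of 1.7 kcal/mol in electronic energy between the separate, relaxed molecules of the two sides at M06-2X/def2-TZVP//B3LYP-D3(BJ)/def2-SVP in the gas phase. Set against B3LYP-D3(BJ)/def2-SVP, M06-2X/def2-TZVP//B3LYP-D3(BJ)/def2-SVP raises the barrier, counted from the separated molecules, by 9.8 kcal/mol, both in electronic energy in the gas phase.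

The second of the pair yields a barrier of 66.5 kcal/mol in electronic energy above the separated molecules at ωB97M-V/def2-TZVP//B3LYP-D3(BJ)/def2-SVP in the gas phase. For the two sides of the step it has a reaction energy of 1.6 kcal/mol in electronic energy between the separate, relaxed molecules of the two sides at ωB97M-V/def2-TZVP//B3LYP-D3(BJ)/def2-SVP in the gas phase. Set against B3LYP-D3(BJ)/def2-SVP, ωB97M-V/def2-TZVP//B3LYP-D3(BJ)/def2-SVP raises the barrier, counted from the separated molecules, by 10.4 kcal/mol, both in electronic energy in the gas phase.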